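Two imine groups and a methyl group stand on the reacting carbons of the reaction `[H]/N=[C:4]1\[CH2:1]/[C:8](=N/C)[CH:3]1C>>C[CH:3]=[C:4]=N.CN=[C:8]=[CH2:1]`. The class of this step gathers steps that start from one molecule, drawn from two public data sets and recomputed alike, in each of which, as here, two carbon-carbon bonds break and two carbon-carbon single bonds become double bonds. Of a structure only the changing bonds, and which of them have an atom in common, decide on membership; 10 non-hydrogen atoms is the largest member's size. The reactant is a ring of four carbons, joined in the order C4, C1, C8, C3. C4 and C8 stand across the ring from each other, and each carries an exocyclic carbon-nitrogen double bond. The nitrogen on C4 bears a hydrogen; the nitrogen on C8 bears a methyl group. C1 is a methylene carbon lying between these two imine carbons. C3, the other ring carbon between them, bears one hydrogen and a methyl group. In the step, C1-C4 breaks and C8-C3 breaks; these two bonds are opposite edges of the ring and have no atom in common. C1-C8 rises to a double bond, and C3-C4 rises to a double bond. Two open-chain ketenimines leave the ring: C4 now bears double bonds to C3 and to its nitrogen, and C8 bears double bonds to C1 and to its nitrogen. On geometries from B3LYP-D3(BJ)/def2-SVP throughout: electronic energies in the gas phase, with barriers from the minimum at the reactant end of the path. This step's barrier reads 63.1 kcal/mol at B3LYP/def2-SVP and 62.5 kcal/mol at B3LYP-D3(BJ)/def2-SVP, a move by -0.6 kcal/mol. In its class, 67 steps computed alike, the same change comes to -0.5 kcal/mol in the median and to between -1.0 kcal/mol and -0.1 kcal/mol in eight of ten: this step lies inside that span. A small median move, -0.5 kcal/mol: the allowance is what to mind; take the barrier at B3LYP/def2-SVP of a next step computed alike and add the median of its class; the barrier at B3LYP-D3(BJ)/def2-SVP should lie within 0.5 kcal/mol of that: it held in eight of ten or more of these steps. Taken as it is, this step's barrier at B3LYP/def2-SVP misses the one at B3LYP-D3(BJ)/def2-SVP by 0.6 kcal/mol; with the median added it reads 62.6 kcal/mol and misses by 0.1 kcal/mol: within the allowance. The 67 steps counted include this step. With the geometries unchanged, a better level, ωB97M-V/def2-TZVP, gives this step a barrier of 70.8 kcal/mol.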